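Start with what sits on the reacting atoms in `Cl/[CH:1]=[CH:7]/[CH:4]=[CH2:5].CC(C)C(=O)[CH:2]=[CH2:8]>>CC(C)C(=O)[C@@H:2]1[CH2:5][CH:4]=[CH:7][C@H:1](Cl)[CH2:8]1`. You can see that C1 carries the chlorine, while its neighbour C7 carries only hydrogen. C2 carries the carbonyl group, and that group bears an isopropyl group. C5 and C8 are plain methylene ends. As drawn, from left to right, this step is a Diels-Alder reaction.

What has to change? C5-C2 forms and C1-C8 forms, so a new ring of six atoms closes. C4-C7 rises to a double bond, while C5-C4, C7-C1 and C2-C8 each drop to a single bond. The transition state on this path is endo, with the carbonyl group s-cis to the C2-C8 double bond.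

What could you forecast from the structures alone? The forecaster thought that the chlorine would act as a weak donor and the carbonyl group as a strong acceptor. It reasoned that this pairing would decide the height of the barrier. The forecaster also reasoned that two pi bonds would be traded for two sigma bonds, so the reaction should release energy.

Now for the numbers. Before you read any of them, note that unless something else is named, an energy here is an electronic energy at ωB97M-V/def2-TZVP on geometries from B3LYP-D3(BJ)/def2-SVP in the gas phase and a barrier is counted from the separated molecules. The calculation gives a 15.8 kcal/mol barrier at ωB97M-V/def2-TZVP//B3LYP-D3(BJ)/def2-SVP in the gas phase, in electronic energy, above the separated molecules. As to the height of that climb, the blind forecast of 16.0 kcal/mol for the barrier in electronic energy above the separated molecules at ωB97M-V/def2-TZVP//B3LYP-D3(BJ)/def2-SVP in the gas phase was 0.2 kcal/mol too high, which counts as a hit.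

Is that the only barrier you can quote? Move on from the bare electronic energy, one kind at a time. Add zero-point energy and you arrive at a 17.8 kcal/mol barrier at ωB97M-V/def2-TZVP//B3LYP-D3(BJ)/def2-SVP in the gas phase, in electronic energy with zero-point energy, above the separated molecules. Enthalpy comes next, with a 16.8 kcal/mol barrier at ωB97M-V/def2-TZVP//B3LYP-D3(BJ)/def2-SVP in the gas phase, in enthalpy, above the separated molecules. Free energy brings a 31.1 kcal/mol barrier at ωB97M-V/def2-TZVP//B3LYP-D3(BJ)/def2-SVP in the gas phase, in free energy (harmonic, 1 atm), above the separated molecules.

What is the treatment of low modes after Grimme? Each vibration's entropy is placed between that of a harmonic oscillator and that of a free rotor, the softer the vibration the closer to the rotor, while zero-point energy and enthalpy stay harmonic. That treatment yields a 31.9 kcal/mol barrier at ωB97M-V/def2-TZVP//B3LYP-D3(BJ)/def2-SVP in the gas phase, in free energy (low modes after Grimme, 1 atm), above the separated molecules.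

Then comes the standard state. With the harmonic treatment you find a 29.2 kcal/mol barrier at ωB97M-V/def2-TZVP//B3LYP-D3(BJ)/def2-SVP in the gas phase, in free energy (harmonic, 1 M), above the separated molecules. With the low modes after Grimme you find a 30.0 kcal/mol barrier at ωB97M-V/def2-TZVP//B3LYP-D3(BJ)/def2-SVP in the gas phase, in free energy (low modes after Grimme, 1 M), above the separated molecules.

Now keep the geometries and change the method. Level after level on the same structures (the saddle point and the minima on both sides, from B3LYP-D3(BJ)/def2-SVP), the barrier in electronic energy above the separated molecules in the gas phase reads 9.2 kcal/mol at B3LYP-D3(BJ)/def2-SVP, 20.1 kcal/mol at B3LYP/6-31G(d), 13.0 kcal/mol at B3LYP-D3(BJ)/def2-TZVP, 7.6 kcal/mol at PBE0-D3(BJ)/def2-SVP and 15.8 kcal/mol at ωB97M-V/def2-TZVP.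

What does a continuum around the molecules do? At B3LYP-D3(BJ)/def2-SVP, in electronic energy, a conductor-like polarizable continuum model of acetonitrile in place of the gas phase moves the barrier, counted from the separated molecules, by 0.0 kcal/mol: the two values count as about the same. Turn to the other medium, and at B3LYP-D3(BJ)/def2-SVP, in electronic energy, a conductor-like polarizable continuum model of toluene in place of the gas phase moves the barrier, counted from the separated molecules, by 0.1 kcal/mol: the two values count as about the same.

Where does the step lead? The path has a reaction energy of -39.0 kcal/mol at ωB97M-V/def2-TZVP//B3LYP-D3(BJ)/def2-SVP in the gas phase, in electronic energy, between the minima at the two ends of the path. The step also has a reaction energy of -47.2 kcal/mol at ωB97M-V/def2-TZVP//B3LYP-D3(BJ)/def2-SVP in the gas phase, in electronic energy, between the separate, relaxed molecules of the two sides. The blind forecast of -36.0 kcal/mol for the reaction energy in electronic energy between the separate, relaxed molecules of the two sides at ωB97M-V/def2-TZVP//B3LYP-D3(BJ)/def2-SVP in the gas phase was 11.2 kcal/mol too high.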